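I start with the drawing, and I read it group by group. The step as drawn: `[H]/N=[CH:8]/[N:6](N)/[C:7](C)=[N:9]/[H]>>[H]/N=[CH:8]/[NH:9]/[C:7](C)=[N:6]/N`. On the left, N6 carries three substituents: an amino group, C7 and C8. C7 stands between N6 and N9. It also bears a methyl group and has its double bond to N9. N9 bears one hydrogen. C8 bears one hydrogen and has a double bond to a nitrogen outside the reacting set.

Now the right side. C8 is bonded to N9. N6 still has its amino group, and C7 still has its methyl group. I commit to the bond changes. C8-N9 forms. N6-C8 breaks. N6-C7 rises to a double bond. C7-N9 drops to a single bond. The unit around C8 travels from one nitrogen on C7 to the other, and N9 keeps its hydrogen. At the saddle point, the reacting atoms N6, C7, N9 and C8 form a ring of four atoms.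

The geometries come from B3LYP-D3(BJ)/def2-SVP. The saddle point and the minima on both sides were optimised there. Each other level I use is a single point on those geometries.

Three questions are open. How high is the saddle point? What separates the two ends of the path? How far does the barrier differ from level to level?

I fix the convention now: barriers are counted from the minimum at the reactant end of the path; unless something else is named they are given in electronic energy, in the gas phase, at B3LYP-D3(BJ)/def2-SVP. For this migration the calculation gives a barrier in electronic energy above the minimum at the reactant end of the path at B3LYP-D3(BJ)/def2-SVP in the gas phase that comes to 55.3 kcal/mol. For the balance of the step I note a reaction energy of 1.1 kcal/mol in electronic energy between the minima at the two ends of the path at B3LYP-D3(BJ)/def2-SVP in the gas phase.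

I go through the remaining levels one at a time. I begin with the level that keeps the basis set and leaves out the dispersion term. The migration now has a barrier in electronic energy above the minimum at the reactant end of the path at B3LYP/def2-SVP//B3LYP-D3(BJ)/def2-SVP in the gas phase that comes to 54.4 kcal/mol. The balance of the step comes out as a reaction energy of 0.3 kcal/mol in electronic energy between the minima at the two ends of the path at B3LYP/def2-SVP//B3LYP-D3(BJ)/def2-SVP in the gas phase. What does the dispersion term itself do here? At B3LYP-D3(BJ)/def2-SVP, in electronic energy, the D3(BJ) dispersion term moves the barrier, counted from the minimum at the reactant end of the path, by 0.9 kcal/mol, which counts as about the same.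

Next I change functional and basis set in one move. For the migration I now write a barrier in electronic energy above the minimum at the reactant end of the path at M06-2X/def2-TZVP//B3LYP-D3(BJ)/def2-SVP in the gas phase that comes to 55.8 kcal/mol. The balance of the step stands at a reaction energy of 1.8 kcal/mol in electronic energy between the minima at the two ends of the path at M06-2X/def2-TZVP//B3LYP-D3(BJ)/def2-SVP in the gas phase. How far is that barrier from my starting value? In electronic energy in the gas phase, the change from B3LYP-D3(BJ)/def2-SVP to M06-2X/def2-TZVP//B3LYP-D3(BJ)/def2-SVP moves the barrier, counted from the minimum at the reactant end of the path, by 0.4 kcal/mol, which counts as about the same.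

One functional remains, on the same basis set as the last one. The migration here has a barrier in electronic energy above the minimum at the reactant end of the path at ωB97M-V/def2-TZVP//B3LYP-D3(BJ)/def2-SVP in the gas phase that comes to 54.1 kcal/mol. The balance of the step comes to a reaction energy of 1.9 kcal/mol in electronic energy between the minima at the two ends of the path at ωB97M-V/def2-TZVP//B3LYP-D3(BJ)/def2-SVP in the gas phase. I make the same check against my starting value. In electronic energy in the gas phase, the change from B3LYP-D3(BJ)/def2-SVP to ωB97M-V/def2-TZVP//B3LYP-D3(BJ)/def2-SVP lowers the barrier, counted from the minimum at the reactant end of the path, by 1.3 kcal/mol.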